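The two paths share their starting point, their set of reacting atoms and the kind of ring they build. Both begin from the azide `C[N:3]=[N+:5]=[N-:9]` and the alkene `CCC/[CH:6]=[CH:1]\C`. In the azide, N3 carries the methyl group, N5 is the central nitrogen and N9 is the terminal nitrogen. In the alkene, C6 carries the propyl group and C1 carries a methyl group, and the two substituents stand cis across the double bond as drawn. Each path joins the two end nitrogens of the azide to the two carbons of that double bond, so a five-membered ring closes, holding N3, N5, N9, C1 and C6. In both drawn products C1-C6 drops to a single bond and N3-N5 drops to a single bond, and C1 and C6 are stereocentres.

The fork lies in the pairing of the atoms. Path 2 is drawn as `C[N:3]=[N+:5]=[N-:9].CCC/[CH:6]=[CH:1]\C>>CCC[C@@H:6]1[N:3](C)[N:5]=[N:9][C@@H:1]1C`. Here N3-C6 forms and N9-C1 forms, and the product `CCC[C@H]1[C@@H](C)N=NN1C` has the methyl-bearing nitrogen bonded to the carbon with the propyl group. Path 1 is drawn as `C[N:3]=[N+:5]=[N-:9].CCC/[CH:6]=[CH:1]\C>>CCC[C@@H:6]1[N:9]=[N:5][N:3](C)[C@@H:1]1C`. Here N3-C1 forms and N9-C6 forms, and the product `CCC[C@@H]1N=NN(C)[C@@H]1C` has the methyl-bearing nitrogen bonded to the carbon with the methyl group. The two products are regioisomers, with the same atoms in the ring and the substituents exchanged between its carbons.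

This case therefore poses a small set of open questions. How long are the two forming bonds on each path at the saddle point? What barrier does each path have? Does the calculation separate the two paths at all? And what, if anything, distinguishes the two transition states?

Charges are IAO charges and bond orders are Wiberg bond orders in the IAO basis, at B3LYP-D3(BJ)/def2-SVP. On each path the reacting atoms form a ring of five atoms at the saddle point. The optimised structure for the first pairing above, path 2, has N3-C6 at 2.19 Å and N9-C1 at 2.13 Å at the transition state of path 2. Which of these two distances is the shorter? In the calculation, N9-C1 at the transition state of path 2, 2.13 Å, is shorter than N3-C6, 2.19 Å. The other pairing, path 1, has N3-C1 at 2.19 Å and N9-C6 at 2.15 Å at the transition state of path 1. The same question applies to this pair, and here N9-C6 at the transition state of path 1, 2.15 Å, is shorter than N3-C1, 2.19 Å. As for the position of these saddle points along the reaction coordinate, the transition state is early in both paths.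

The energies come next. The setting, unless another is named: electronic energy, ωB97M-V/def2-TZVP//B3LYP-D3(BJ)/def2-SVP, the gas phase, with a barrier measured from the separated molecules. For the two barriers, the barrier in electronic energy above the separated molecules at ωB97M-V/def2-TZVP//B3LYP-D3(BJ)/def2-SVP in the gas phase on path 1, 20.5 kcal/mol, and that on path 2, 20.4 kcal/mol, are about the same. Stated as a gap, the barrier in electronic energy above the separated molecules at ωB97M-V/def2-TZVP//B3LYP-D3(BJ)/def2-SVP in the gas phase of path 2 and that of path 1 lie 0.1 kcal/mol apart, which counts as about the same. On the question of separation, path 2 and path 1 lie too close to name a winner.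

The two drawn products can be compared in the same way, each measured against the starting pair. For these, the reaction energy in electronic energy between the separate, relaxed molecules of the two sides at ωB97M-V/def2-TZVP//B3LYP-D3(BJ)/def2-SVP in the gas phase on path 1, -32.7 kcal/mol, and that on path 2, -33.3 kcal/mol, are about the same.

The last question concerns the saddle points themselves, and the atoms of the azide come up for inspection here. At the two end nitrogens, the two paths are about the same in the charge on N3 and the charge on N9, all at the transition state. The carbons of the former double bond can be read path by path. Path 2 carries a charge of -0.10 e on C6 at the transition state of path 2 and a charge of -0.14 e on C1. Path 1 carries a charge of -0.09 e on C1 at the transition state of path 1 and a charge of -0.14 e on C6.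

One further pair of barriers stands beside the first pair, for the reader to set against it: the barrier in electronic energy above the separated molecules at B3LYP-D3(BJ)/def2-SVP in the gas phase on path 1, 14.5 kcal/mol, and that on path 2, 14.4 kcal/mol, are about the same.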